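What happens at the reacting atoms of the step `[BH3-:7][NH3+:3].CC(C)(c1ccccn1)[CH:9]=[O:4]>>[BH2:7][NH2:3].CC(C)(c1ccccn1)[CH2:9][OH:4]`, and how high is its barrier in two kinds of calculation?

In `[BH3-:7][NH3+:3]` the boron atom B7 is bonded to N3 and bears three hydrogens, H7 among them, while N3 bears three hydrogens, H3 among them. The formal charges stand as drawn: minus on B7, plus on N3. In `CC(C)(c1ccccn1)[CH:9]=[O:4]` the aldehyde carbon C9 bears one hydrogen, is double-bonded to O4, and has a quaternary carbon as its third neighbour. That neighbour carries two methyl groups and a pyridine ring, a six-membered ring of five carbons and one nitrogen, joined through the ring carbon next to the nitrogen.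

The step drawn here, read from left to right, is a transfer of two hydrogens from an amine borane to a carbonyl group.

The two hydrogens come from neighbouring atoms of `[BH3-:7][NH3+:3]`: H7 from boron and H3 from nitrogen. They go to the two ends of the carbonyl group of `CC(C)([CH:9]=[O:4])c1ccccn1`: H7 to carbon C9 and H3 to oxygen O4. Two bonds break, B7-H7 and H3-N3, and two bonds form, H7-C9 and H3-O4. In the same step C9-O4 drops to a single bond. The methyl groups and the pyridine ring stand outside the list of bonds that change.

What is new in `CC(C)([CH2:9][OH:4])c1ccccn1` is a primary alcohol: C9 bears two hydrogens, and O4 bears the former H3 as a hydroxyl group. In `[BH2:7][NH2:3]` B7 and N3 each bear two hydrogens, the formal charges are gone, and a single line still joins the two atoms as drawn.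

Gas phase, electronic energies, barriers from the complex of the two partners; the geometries come from B3LYP-D3(BJ)/def2-SVP. The two molecules first bind to a complex that lies 11.1 kcal/mol below them at B3LYP-D3(BJ)/def2-SVP; the saddle point lies above that complex and 3.4 kcal/mol below the separated molecules: hence the barriers here count from the complex. Keep basis-set superposition in mind: with a double-zeta basis, partners that sit close use each other's basis functions, so the complex and the saddle point both come out a few kcal/mol too low relative to the separated molecules. This step's barrier reads 7.7 kcal/mol at B3LYP-D3(BJ)/def2-SVP and 11.1 kcal/mol at ωB97M-V/def2-TZVP, a move by +3.4 kcal/mol. Over 155 steps of the class, computed alike, that change has a median of +3.4 kcal/mol; its middle eight tenths run from +2.4 kcal/mol to +4.3 kcal/mol: this step lies inside that span. The barrier at B3LYP-D3(BJ)/def2-SVP with the class's median added came within 1.0 kcal/mol of the barrier at ωB97M-V/def2-TZVP in eight of ten or more of these steps: allow for as much on a next step of the class. For this step too the sum came within the allowance: 11.1 kcal/mol, 0.0 kcal/mol from its barrier at ωB97M-V/def2-TZVP; with nothing added the two barriers lie 3.4 kcal/mol apart; this step is itself among the 155 steps counted.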